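`C/[CH:1]=[N+:4](/C)[O-:3].C/[CH:6]=[CH:9]/C>>C[C@H:1]1[N:4](C)[O:3][C@@H:9](C)[C@@H:6]1C`

`C/[CH:1]=[N+:4](/C)[O-:3].CO/[CH:9]=[CH:6]/C>>CO[C@@H:9]1[O:3][N:4](C)[C@H:1](C)[C@H:6]1C`

The pair shown is made of two reactions of a single class: each time, from left to right as drawn, a 1,3-dipolar cycloaddition of a nitrone to an alkene.

The methyl member and the methoxy member differ in one group: the group on C9 is methyl in the methyl member and methoxy in the methoxy member. The left-hand side of each reaction holds two separate molecules: the same nitrone in both members, with C1 doubly bonded to N4 and N4 singly bonded to O3, and an alkene with a double bond between C6 and C9. N4 carries a positive formal charge and O3 a negative one. The right-hand side of each reaction holds one neutral molecule, with a ring of five atoms running C1, N4, O3, C9, C6 and back to C1. That molecule has two bonds that the left-hand side lacks: C1-C6 is a new bond, and O3-C9 is a new bond. Two double bonds are gone: C1-N4 drops to a single bond, and C6-C9 drops to a single bond. The changed group stands directly on C9 on both sides, so it is attached to an atom whose bonds change: on the left-hand side to an alkene carbon, on the right-hand side to the ring carbon bonded to O3 and C6.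

One definition serves both members: right-hand side less left-hand side, taken between the separate, relaxed molecules of the two sides; neither the kind of energy nor the medium changes: each number is an electronic reaction energy in the gas phase; the same structures, those optimised at B3LYP-D3(BJ)/def2-SVP, are used at both levels; lower means further towards the negative; at 1.0 kcal/mol or less apart, two reaction energies are too close to call.

The reaction energies at M06-2X/def2-TZVP are -30.4 kcal/mol (the methyl member) and -34.9 kcal/mol (the methoxy member): a difference of 4.5 kcal/mol, and the methoxy member lies lower.

The methyl member's reaction energy at ωB97M-V/def2-TZVP amounts to -32.2 kcal/mol, the methoxy member's to -37.5 kcal/mol; the two differ by 5.3 kcal/mol, with the methoxy member the lower.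

The methoxy member's reaction energy less the methyl member's equals the energy of an exchange on paper, in which the methoxy member's reaction runs forwards and the methyl member's backwards.

The methyl member's reaction energy shifts by -1.8 kcal/mol between M06-2X/def2-TZVP and ωB97M-V/def2-TZVP; the methoxy member's shifts by -2.6 kcal/mol; the difference between the two changes by 0.8 kcal/mol, from -4.5 kcal/mol to -5.3 kcal/mol.

For 534 counted pairs from 643 reactions of the class, the median sizes are 1.7 kcal/mol for the shift of a reaction energy and 0.3 kcal/mol for the change of a difference; in eight pairs out of ten the change stays at 0.6 kcal/mol or less; ranking is possible at M06-2X/def2-TZVP for 381 pairs: at ωB97M-V/def2-TZVP the ranking comes out the same in 357, opposite in none, too close to call in 24; the pairs counted for the class include this pair.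

Looking ahead to the next pair of this class, the difference at ωB97M-V/def2-TZVP can be put equal to the one at M06-2X/def2-TZVP, a rule that is off by 0.6 kcal/mol or less eight times out of ten; of the 381 ranked pairs the ranking survives in 357; one reaction energy alone shifts by 1.7 kcal/mol in the median, at least double the 0.3 kcal/mol of a difference; the accuracy of either level is not what these counts test.

Held against that rule, this pair's difference changes by 0.8 kcal/mol, outside the rule's 0.6 kcal/mol; the methoxy member stays the lower member, at M06-2X/def2-TZVP and at ωB97M-V/def2-TZVP.

How often such an estimate holds was counted on some computed cases of the class; for further cases it may hold less often.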